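At the reactant end of the path, before any bond has started to change, the molecule is the enol ester `COc1cccc([C:8](=O)[O:2]/[CH:3]=[CH:6]\[CH:9]=[N:5]\C)c1`. Its acyl carbon, C8, carries a doubly bonded oxygen, an aryl ring and the singly bonded O2. The aryl ring is a six-membered benzene ring with a methoxy group meta to the ring carbon that bears C8. O2 is the ester oxygen; its other bond goes to C3, and the chain runs on through C6 to C9. C3, C6 and C9 each bear one hydrogen. The C6-C3 bond is drawn double, with O2 and C9 cis across it, the C9-C6 bond is drawn single, and the N5-C9 bond is drawn double. N5 is the nitrogen of an imine and bears a methyl group, drawn trans to C6 across the N5-C9 bond. At the product end stands `COc1cccc([C:8](=O)[N:5](C)/[CH:9]=[CH:6]\[CH:3]=[O:2])c1`, an isomer of the reactant. The step drawn here, read from left to right, is a 1,5-shift of an acyl group from oxygen to nitrogen.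

Read along the labels, O2, C3, C6, C9 and N5 make a chain of five atoms, with O2 at one end and N5 at the other. C8 is bound to the O2 end on the reactant side and to the N5 end on the product side. One bond forms, N5-C8, and one bond breaks, O2-C8. The ester linkage of the reactant thereby gives way to an amide linkage in the product. C8 keeps its doubly bonded oxygen and its aryl ring. The C3-O2 bond rises to a double bond, and O2 ends as the oxygen of an aldehyde group at C3. The C6-C3 bond drops to a single bond. The C9-C6 bond rises to a double bond, drawn with N5 and C3 cis across it. The N5-C9 bond drops to a single bond. N5 then bears three carbons: its methyl group, C8 and C9. The methyl group stays on N5, the hydrogens stay on C3, C6 and C9, and the methoxy group stays on the aryl ring.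

Energies are electronic, at B3LYP-D3(BJ)/def2-SVP in the gas phase, counted from the minimum at the reactant end of the path; how far a bond has come means the share made of its change in Wiberg bond order between the path's two ends. This step's barrier is 8.2 kcal/mol and its reaction energy -5.6 kcal/mol. The saddle point in numbers: N5-C8 1.83 Å (bond order 0.47) and O2-C8 1.54 Å (bond order 0.70). The 35 steps of its class, computed alike, have a median of 37% for how far the two forming and breaking bonds have come at the saddle point, and eight of ten lie between 31% and 41%; here it is 37% on the mean: this step lies inside that span. Of these steps the half with a reaction energy of -6.4 kcal/mol or under has its saddle points at a median of 35%, the other half at 37%: in this class the bonds have come less far at the saddle points of the more downhill steps; this step is of the less downhill half. Three classes computed alike, in the order of their median reaction energies, each with that median and with the median of how far the bonds have come at its saddle points: 417 steps of the kind a 1,3-dipolar cycloaddition of an azimine to an alkyne: -50.3 kcal/mol, 30%; 181 steps of the kind a Diels-Alder reaction of a 2-pyrone with an alkene: -14.4 kcal/mol, 40%; this step's own class, 35 steps: -6.4 kcal/mol, 37%. In this step's class the bonds have come within 6 points of the class's median in eight of ten or more of the steps: so much to allow for on a next step of the class; less far the more downhill that next step is. At the more reliable ωB97M-V/def2-TZVP the median reaction energy for the Diels-Alder reaction of a 2-pyrone with an alkene would be about -21 kcal/mol in place of -14.4 kcal/mol.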